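`C#[C:5][C:2](=O)[NH:1][C:7](C)=O`

Two carbonyl carbons flank a single nitrogen in this molecule. N1 bears one hydrogen and is bonded to both C2 and C7. C2 carries the ethynyl group through its inner carbon C5, while C7 carries a methyl group, and each of the two carbons holds a doubly bonded oxygen. The reaction as drawn is `C#[C:5][C:2](=O)[NH:1][C:7](C)=O>>C#[C:5][C:7](C)=O.O=[C:2]=[NH:1]`.

Read across the arrow, the drawing asks for a good deal in one step. C7-C5 forms, C2-C5 breaks and N1-C7 breaks, while N1-C2 rises to a double bond. The ethynyl group ends up on C7, next to the methyl group, and N1 leaves with C2 and its oxygen, still bearing its hydrogen. The triple bond, the methyl group and both carbon-oxygen links stand on neither list of changing bonds. At the transition state the reacting atoms C2, N1, C7 and C5 form a ring of four atoms.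

From these structures alone, one would expect a difficult step. The forecaster reasoned that such a tight four-centred arrangement would be strongly disfavoured. With no acid or base to assist, nothing should lower that cost. The forecaster judged the ethynyl group to be the best migrating partner in the molecule. It reasoned that C5 could bridge the two carbonyl carbons. The forecaster argued that C5 would have to build some bonding to C7 before N1 could be expelled. C2-C5 was therefore expected to change first, and N1-C7 was expected to change last. The forecaster pictured a single saddle followed by a distinct second phase of nitrogen departure. That departure was thought to come once C5 had largely arrived at C7. The transition state should sit roughly midway through the bond changes.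

The calculation can now be followed along the path. For that purpose, unless something else is named, an energy here is an electronic energy at B3LYP-D3(BJ)/def2-SVP in the gas phase, and a barrier is counted from the minimum at the reactant end of the path. In the same way, charges are IAO charges and bond orders are Wiberg bond orders in the IAO basis.

The atoms to watch are C5, which has to reach C7, and N1, which has to part from C7. Three distances carry the story, so each point of the path is read through the same three bonds. 25% into the stretch of the path in which the bonds change, the electronic energy at B3LYP-D3(BJ)/def2-SVP in the gas phase stands at 18.3 kcal/mol above the minimum at the reactant end of the path; C7-C5 is 2.44 Å long (bond order 0.03), C2-C5 is 1.46 Å long (1.00), N1-C7 is 1.48 Å long (0.90).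

Where along this stretch does the saddle point come? The transition state lies at 70% of the stretch of the path in which the bonds change. The blind forecast that the transition state would be central holds: judged by how far the bond changes have come, the transition state is central.

How high is that saddle point? The climb to it amounts to a 68.1 kcal/mol barrier in electronic energy above the minimum at the reactant end of the path at B3LYP-D3(BJ)/def2-SVP in the gas phase. Beside that figure stands a 71.6 kcal/mol barrier in electronic energy above the minimum at the reactant end of the path at ωB97M-V/def2-TZVP//B3LYP-D3(BJ)/def2-SVP in the gas phase. The blind forecast of 57.0 kcal/mol for the barrier in electronic energy above the minimum at the reactant end of the path at B3LYP-D3(BJ)/def2-SVP in the gas phase lies 11.1 kcal/mol under the calculated value.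

The three bond changes can also be placed on one common scale, each at its own midpoint. C7-C5 is half changed at 65% of the stretch of the path in which the bonds change, C2-C5 is half changed at 72% of that stretch, and N1-C7 is half changed at 56% of that stretch.

As to the sequence, the blind forecast that C2-C5 would change before N1-C7 along the path has the numbers leaning against it: they put N1-C7 ahead, though not by enough on every measure for a firm call. At the transition state, C2-C5 is less advanced than N1-C7.

The remaining matter is the shape of the path as a whole. The blind forecast that the path would run in two stages does not hold: along the path the bonds change in one stage.

Past the saddle point, the same three distances deserve a final look. 100% into the stretch of the path in which the bonds change, the electronic energy at B3LYP-D3(BJ)/def2-SVP in the gas phase stands at 37.4 kcal/mol above the minimum at the reactant end of the path; C7-C5 is 1.48 Å long (bond order 0.99), C2-C5 is 2.43 Å long (0.04), N1-C7 is 2.33 Å long (0.06). The point at 100% of that stretch is not the path's end: its energy stands 25.7 kcal/mol above the minimum at the product end of the path. The step as a whole carries a reaction energy of 11.7 kcal/mol in electronic energy between the minima at the two ends of the path at B3LYP-D3(BJ)/def2-SVP in the gas phase.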